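Notes to self, reading from the drawing: `S(c1ccc(cc1)C(=O)Nc1oc(nn1)-c1ccc(Cl)cc1)(=O)(=O)NC[C:2]#[CH:5].[N:3](c1ccc(OC)cc1)=[N+:4]=[N-:8]>>c1(OC)ccc(-[n:3]2[c:2](CNS(=O)(=O)c3ccc(cc3)C(=O)Nc3oc(-c4ccc(Cl)cc4)nn3)[cH:5][n:8][n:4]2)cc1`. On the left, the substrate ends in a carbon-carbon triple bond, C2 to C5. C5 carries the terminal hydrogen, and C2 carries the methylene group that links it to the sulfonamide nitrogen. The sulfonamide side, with its amide and chlorophenyl group, carries no labels. In the anisyl azide, N3 is bonded to the methoxyphenyl ring, N4 is the central nitrogen and N8 is the terminal one. On the right, the labelled atoms all sit in the triazole ring: N3 bears the aryl group, C2 bears the methylene arm and C5 keeps its hydrogen. C5-N8 and C2-N3 are the new bonds.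

As drawn, the step is a cycloaddition of an azide to a terminal alkyne that gives the 1,5-triazole.

The forecaster was shown the structures, the changing bonds, the method and the questions, and no number. The forecaster reasoned that the sulfonamide would give the alkyne only a mild inductive pull through the methylene group. It judged that the anisyl group would make the azide slightly more nucleophilic, and that this would do little to the cost of bending both partners. The forecaster thought that this bending cost would dominate the barrier, and that the gain from orbital interaction would be modest. It reasoned that contacts between the large partners would be partly lost in the compact arrangement, and that this would add some cost. It expected repulsion between the aryl ring and the arm on C2 to add slightly as well. The forecaster mistook N8 for the end with more of the nucleophilic density, which in an azide is the substituted nitrogen, N3, and reasoned that C5 would be the accessible carbon. It expected C5-N8 to run ahead for that reason, with the shorter length. It expected repulsion between the two substituted ends to hold C2-N3 back, with the longer length.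

Now the calculation. The source of both geometries and energies is a neural network potential, OrbMol v2. The potential approximates ωB97M-V with def2-TZVPD. A small network taught on related steps at the potential's target DFT level corrected both geometries and energies. Energies are gas-phase electronic energy, measured from the partners' complex.

The step as drawn has a barrier of 26.0 kcal/mol. The blind forecast of 22.0 kcal/mol for the barrier lay 4.0 kcal/mol too low. Across the whole step there is a reaction energy of -65.7 kcal/mol from start to end of the path. The barrier starts from one conformer and arrangement of the partners, and a lower one is not ruled out.

On to the bonds. GFN2-xTB yielded both the charges and the Wiberg bond orders. The new bonds carry a C5-N8 bond order of 0.29 in the transition structure and a C2-N3 bond order of 0.24. Inside the alkyne and the azide there are a C5-C2 bond order of 2.58 and an N4-N8 bond order of 2.07.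

For reference, the product has a C5-N8 length of 1.36 Å at the product end and C2-N3 measuring 1.36 Å at the path's end. The new bond on the terminal carbon comes next, with a C5-N8 length of 2.11 Å at the transition state. The guess of 2.02 Å for C5-N8 came out 0.09 Å too short. The other new bond has C2-N3 measuring 2.15 Å at the transition state. The guess of 2.27 Å for C2-N3 lay 0.12 Å too long. The drawing leaves out a hydrogen bond from a hydrogen on nitrogen to a bridging oxygen, present at all three points.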